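`FC(F)(F)/[CH:4]=[CH:2]/[CH:7]=[CH2:9].O=C[CH:6]=[CH2:5]>>O=C[C@H:6]1[CH2:9][CH:7]=[CH:2][C@@H:4](C(F)(F)F)[CH2:5]1`

`COC/[CH:4]=[CH:2]/[CH:7]=[CH2:9].O=C[CH:6]=[CH2:5]>>COC[C@@H:4]1[CH:2]=[CH:7][CH2:9][C@H:6](C=O)[CH2:5]1`

Each of the two reactions drawn here, read from left to right, is a Diels-Alder reaction.

Common to the trifluoromethyl member and the methoxymethyl member is the dienophile, acrolein: a carbon-carbon double bond C6-C5 with a formyl group on C6 and two hydrogens on C5. Also common is the four-carbon chain of the diene, with double bonds at C2-C4 and C9-C7, in which C9 is a terminal methylene and C4 carries the substituent. In both reactions two bonds form, C9-C6 and C4-C5, and no bond is drawn as breaking. C2-C4, C9-C7 and C6-C5 each drop to a single bond, and C7-C2 rises to a double bond. The one group that is changed stands on C4: the trifluoromethyl member has a carbon bearing three fluorine atoms there, the methoxymethyl member a methylene carbon bearing a methoxy group. That carbon of the diene gains a bond in the reaction, so the change stands directly on a reacting atom. Each product is a cyclohexene, a six-membered ring of C6, C9, C7, C2, C4 and C5, with the formyl group on C6 and the changed group on C4, and with C5 standing between them.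

Both members' barriers are counted from the separated molecules; gaps of 1.0 kcal/mol or less are left uncalled; both levels are asked on one set of geometries, optimised at B3LYP-D3(BJ)/def2-SVP; every barrier below is an electronic energy in the gas phase.

For the trifluoromethyl member the barrier at B3LYP-D3(BJ)/def2-SVP is 9.6 kcal/mol, for the methoxymethyl member it is 9.0 kcal/mol: 0.6 kcal/mol apart, and so too close to call.

The trifluoromethyl member's barrier stands at 14.8 kcal/mol and the methoxymethyl member's at 13.4 kcal/mol at B3LYP-D3(BJ)/def2-TZVP: the methoxymethyl member has the lower one, by 1.4 kcal/mol.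

The barriers move by +5.2 kcal/mol for the trifluoromethyl member and by +4.4 kcal/mol for the methoxymethyl member between B3LYP-D3(BJ)/def2-SVP and B3LYP-D3(BJ)/def2-TZVP; the methoxymethyl member's barrier less the trifluoromethyl member's makes a gap of -0.6 kcal/mol before the change and of -1.4 kcal/mol after, a move of 0.8 kcal/mol.

With 3,505 pairs of 3,749 reactions of this class counted, barriers move by 4.1 kcal/mol in the median, gaps by 0.3 kcal/mol, each taken without its sign; in eight of ten pairs the gap moves by 0.7 kcal/mol at most; of the 2,051 pairs whose gap is called at B3LYP-D3(BJ)/def2-SVP, the order is kept at B3LYP-D3(BJ)/def2-TZVP by 1,809, turned round by 2 and too close to call for 240; this pair is among those counted.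

With a further pair of the class in view, the gap at B3LYP-D3(BJ)/def2-SVP stands for the gap at B3LYP-D3(BJ)/def2-TZVP, give or take 0.7 kcal/mol in eight cases of ten; against a gap's 0.3 kcal/mol, a barrier's own median move is 4.1 kcal/mol: twice as much or more; these numbers are on the change of level alone, not on how true either level is.

This pair's gap moves by 0.8 kcal/mol, beyond the 0.7 kcal/mol that eight of ten keep; too close to call at B3LYP-D3(BJ)/def2-SVP, the pair's order is called at B3LYP-D3(BJ)/def2-TZVP: the methoxymethyl member has the lower barrier.

How often such an estimate holds was counted on some computed cases of the class; for further cases it may hold less often.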